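`[H]/N=[CH:6]\[N:2](O)/[C:7](N)=[CH:1]/N`

At the saddle point, four reacting atoms make up the ring in which the bonds change: C6, N2, C7 and C1, named here in turn round it. The step as drawn is `[H]/N=[CH:6]\[N:2](O)/[C:7](N)=[CH:1]/N>>[H]/N=[CH:6]\[CH:1](N)/[C:7](N)=[N:2]\O`. A class here gathers steps in which the same bonds change; in this step a carbon-carbon bond forms, a carbon-nitrogen bond breaks, a carbon-nitrogen single bond becomes a double bond and a carbon-carbon double bond becomes a single bond; its fellow members are steps that start from one molecule, from two public data sets, recomputed here. In the steps of one class the same bonds change and the same ones share an atom; the members have at most 10 non-hydrogen atoms.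

What stands at these four atoms in the reactant? The molecule is an open chain with N2 at its middle. C6 carries one hydrogen, a single bond to N2 and a double bond to an imine nitrogen that bears a hydrogen of its own. N2 has three single bonds: to C6, to C7 and to the oxygen of a hydroxyl group. C7 bears an amino group and a double bond to C1. C1 bears another amino group and one hydrogen.

Which atom pairs do the four changes belong to? The new carbon-carbon bond is C6-C1, and it joins the imine carbon to the carbon that ends the chain on the other side of N2. N2-C6 breaks. N2-C7 rises to a double bond, and C7-C1 drops to a single bond.

What is new in the product? In `[H]/N=[CH:6]\[CH:1](N)/[C:7](N)=[N:2]\O`, the imine unit is bonded to C1, which also bears an amino group and a hydrogen. N2 now bears the hydroxyl group and a double bond to C7.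

Both barriers count from the minimum at the reactant end of the path, at B3LYP-D3(BJ)/def2-SVP, with geometries and harmonic frequencies of that level, as an ideal gas at 298.15 K and 1 atm; in this class one molecule passes through the saddle point. The Gibbs free energy of activation is the electronic barrier plus the changes in zero-point energy and thermal enthalpy, plus the entropy term, which is minus the temperature times the change in entropy. In free energy the barrier of this step reads 55.0 kcal/mol, in electronic energy 56.8 kcal/mol: they differ by the correction, -1.8 kcal/mol. 194 steps of the class are counted: their median correction is -1.7 kcal/mol, and four of five run from -3.4 kcal/mol to -0.6 kcal/mol; this step's correction lies inside that range. An estimate for a further step of the class: its electronic barrier with 1.7 kcal/mol taken off, give or take 1.7 kcal/mol; at least four counted steps in five bear that out. Applied here the rule yields 55.1 kcal/mol, the calculation 55.0 kcal/mol; that leaves 0.1 kcal/mol, which is inside the margin.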